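Around the reacting atoms of `COC(=O)[C:3](C)=[N+:9]=[N-:7].c1coc(C[C:1]#[CH:4])n1>>COC(=O)[C@:3]1(C)[N:9]=[N:7][C:1](Cc2ncco2)=[CH:4]1`, the groups can be read straight off the drawing. C3 carries a methyl group and a methyl ester group beside its double bond to N9, and N7 is the terminal nitrogen of the diazo unit. On the other molecule, C4 is the alkyne end that bears hydrogen, while C1 bears a methylene group linked to the oxazole ring. The step drawn here, read from left to right, is a 1,3-dipolar cycloaddition of a diazo compound to an alkyne. Partner A is `COC(=O)[C:3](C)=[N+:9]=[N-:7]`, which bears C3, N7 and N9, and partner B is `[CH:4]#[C:1]Cc1ncco1`, which bears C1 and C4. C3-C4 and N7-C1 are the new bonds, C4-C1 goes from a triple to a double bond, and C3-N9 drops to a single bond. The product holds a five-membered ring in which C3 bears the methyl and ester groups.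

The forecaster reasoned that the ester group would lower the empty orbital of the diazo unit. It thought that the alkyne would supply the electrons. The accepting orbital should be larger at C3, and the donor orbital of the alkyne should be larger at C4. C3-C4 should then be the strongest orbital contact, and that bond should be the shorter and further developed of the two. N7-C1 would stay stretched further. The forecaster judged the alkyne to be unactivated, and it expected a barrier above that of an activated alkyne.

What does the saddle point look like? The reacting atoms form a ring of five atoms, and the ester group stands s-trans, with its carbonyl oxygen on the side of its bond to C3 away from the double bond C3-N9. The optimised transition state has a single imaginary frequency of 470i cm-1 and lengths of 2.21 Å for C3-C4 and 2.27 Å for N7-C1 at the transition state. The forecast of 2.28 Å for C3-C4 proved 0.07 Å too long, which counts as a hit. The forecast of 2.40 Å for N7-C1 proved 0.13 Å too long, which counts as a hit.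

How does the structure compare with the two ends of the path? The bond orders are of Wiberg's kind, in the IAO basis, at B3LYP-D3(BJ)/def2-SVP. On that measure, the bond order of C3-C4 at the transition state, 0.30, and that of N7-C1, 0.27, are about the same. C3-C4 has made 30% of its change in bond order at the transition state, and N7-C1 has made 25% of its change in bond order. Alongside these, the structure has a C3-N9 bond order of 1.24, a C4-C1 bond order of 2.54 and an N9-N7 bond order of 2.29. The blind forecast that C3-C4 would be further along than N7-C1 at the transition state stays open: the calculation does not settle it. On average the two forming bonds stand at 28% of their change in bond order at the transition state, and this is an early transition state. Does an intermediate interrupt the path? The path has a single stage.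

Energies come next. Unless something else is named, an energy here is a free energy (harmonic, 1 M) at PBE0-D3(BJ)/def2-TZVP on geometries from B3LYP-D3(BJ)/def2-SVP in the gas phase and a barrier is counted from the separated molecules. What does it cost to bend each partner into its shape at the saddle point? The electronic distortion energy of partner B at B3LYP-D3(BJ)/def2-SVP in the gas phase, 9.1 kcal/mol, is smaller than that of partner A, 19.6 kcal/mol. Against that cost stands an electronic interaction energy of -15.9 kcal/mol between the two distorted partners at the transition state at B3LYP-D3(BJ)/def2-SVP in the gas phase. How high is the climb once free energy is counted? The calculation gives a barrier that comes to 27.2 kcal/mol above the separated molecules, in free energy (harmonic, 1 M) at PBE0-D3(BJ)/def2-TZVP//B3LYP-D3(BJ)/def2-SVP in the gas phase. The blind forecast of 26.0 kcal/mol for the barrier in free energy (harmonic, 1 M) above the separated molecules at PBE0-D3(BJ)/def2-TZVP//B3LYP-D3(BJ)/def2-SVP in the gas phase proved 1.2 kcal/mol too low, which counts as a hit. Where does the step end? It closes with a reaction energy that comes to -35.0 kcal/mol between the separate, relaxed molecules of the two sides, in free energy (harmonic, 1 M) at PBE0-D3(BJ)/def2-TZVP//B3LYP-D3(BJ)/def2-SVP in the gas phase.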